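`CN(C)/[CH:6]=[CH:9]/[CH:1]=[CH2:4].O=C[CH:2]=[CH2:5]`

Let us draw the ring in which everything happens: at the saddle point the reacting atoms C6, C9, C1, C4, C5 and C2 form a ring of six, and the diene part sits s-cis with the approach endo. The diene is `CN(C)/[CH:6]=[CH:9]/[CH:1]=[CH2:4]`, with the dimethylamino group on C6. The other molecule is `O=C[CH:2]=[CH2:5]`, with the aldehyde group on C2. The product we write as `CN(C)[C@@H:6]1[CH:9]=[CH:1][CH2:4][CH2:5][C@@H:2]1C=O`.

We read the changes off the drawing. C4-C5 forms and C6-C2 forms, which closes the carbon ring of the product. C1-C9 rises to a double bond. C4-C1 drops to a single bond, C9-C6 drops to a single bond, and C5-C2 drops to a single bond. In the product the amino group on C6 and the aldehyde group on C2 stand on neighbouring ring carbons.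

Now the questions we want on the board. How high is the saddle point above the two separate molecules? How much energy does the ring closure release? And what becomes of both numbers when the structures are kept and only the level is exchanged?

We write down a convention for the energies: the level is B3LYP-D3(BJ)/def2-SVP in the gas phase and the energies are given in electronic energy, unless something else is named; a barrier is counted from the separated molecules. The saddle point and the minima on both sides were optimised there, and every other level is a single point on those geometries.

At the geometry's own level we write a barrier in electronic energy above the separated molecules at B3LYP-D3(BJ)/def2-SVP in the gas phase that comes to 4.4 kcal/mol. Beside it stands a reaction energy of -31.8 kcal/mol in electronic energy between the separate, relaxed molecules of the two sides at B3LYP-D3(BJ)/def2-SVP in the gas phase.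

We begin the tour by changing the basis set alone. The calculation gives a barrier in electronic energy above the separated molecules at B3LYP-D3(BJ)/6-31G(d)//B3LYP-D3(BJ)/def2-SVP in the gas phase that comes to 4.3 kcal/mol. For the shift, set against B3LYP-D3(BJ)/def2-SVP, B3LYP-D3(BJ)/6-31G(d)//B3LYP-D3(BJ)/def2-SVP moves the barrier, counted from the separated molecules, by 0.1 kcal/mol, which counts as about the same, both in electronic energy in the gas phase. The product side comes with a reaction energy of -32.5 kcal/mol in electronic energy between the separate, relaxed molecules of the two sides at B3LYP-D3(BJ)/6-31G(d)//B3LYP-D3(BJ)/def2-SVP in the gas phase.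

Next on the board is the triple-zeta basis set, and here we find a barrier in electronic energy above the separated molecules at B3LYP-D3(BJ)/def2-TZVP//B3LYP-D3(BJ)/def2-SVP in the gas phase that comes to 8.1 kcal/mol. Set against B3LYP-D3(BJ)/def2-SVP, B3LYP-D3(BJ)/def2-TZVP//B3LYP-D3(BJ)/def2-SVP raises the barrier, counted from the separated molecules, by 3.7 kcal/mol, both in electronic energy in the gas phase. For the ring closure we note a reaction energy of -23.5 kcal/mol in electronic energy between the separate, relaxed molecules of the two sides at B3LYP-D3(BJ)/def2-TZVP//B3LYP-D3(BJ)/def2-SVP in the gas phase.

Now we keep that basis set and exchange the other part of the name. On the same geometries we obtain a barrier in electronic energy above the separated molecules at ωB97X-D/def2-TZVP//B3LYP-D3(BJ)/def2-SVP in the gas phase that comes to 11.6 kcal/mol. Set against B3LYP-D3(BJ)/def2-SVP, ωB97X-D/def2-TZVP//B3LYP-D3(BJ)/def2-SVP raises the barrier, counted from the separated molecules, by 7.3 kcal/mol, both in electronic energy in the gas phase. Next to it belongs a reaction energy of -32.6 kcal/mol in electronic energy between the separate, relaxed molecules of the two sides at ωB97X-D/def2-TZVP//B3LYP-D3(BJ)/def2-SVP in the gas phase.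

One level remains. It comes with a barrier in electronic energy above the separated molecules at ωB97M-V/def2-TZVP//B3LYP-D3(BJ)/def2-SVP in the gas phase that comes to 12.1 kcal/mol, and with a reaction energy of -33.8 kcal/mol in electronic energy between the separate, relaxed molecules of the two sides at ωB97M-V/def2-TZVP//B3LYP-D3(BJ)/def2-SVP in the gas phase. As for its shift, set against B3LYP-D3(BJ)/def2-SVP, ωB97M-V/def2-TZVP//B3LYP-D3(BJ)/def2-SVP raises the barrier, counted from the separated molecules, by 7.7 kcal/mol, both in electronic energy in the gas phase.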